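`C/[C:6]([CH:7]=[O:9])=[CH:3]\N`

Both reactions share one skeleton. An aldehyde group, C7 double-bonded to O9, hangs on C6, and C6 is double-bonded to C3, which bears an amino group. In each, O9 swings round to C3, the new bond C3-O9 forms, and a four-membered ring closes. The C6-C3 bond drops to a single bond, C6-C7 rises to a double bond, and C7-O9 drops to a single bond. The reacting atoms form a ring of four atoms at the transition state of each member.

What is changed is the remaining group on C3. The hydrogen member `C/[C:6]([CH:7]=[O:9])=[CH:3]\N` gives `CC1=COC1N`, while the hydroxy member `C/C(C=O)=C(\N)O` gives `CC1=CO[C@]1(N)O`. The changed group thus stands directly on an atom that receives a new bond.

What does this exchange do to the barrier? How far has the new bond come at each saddle point, and what charges sit on its two ends? Where does each step end?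

The barrier comes up at once, and throughout, energies are given in electronic energy at ωB97M-V/def2-TZVP//B3LYP-D3(BJ)/def2-SVP in the gas phase, unless something else is named, and a barrier is counted from the minimum at the reactant end of the path. In the calculation, going from the hydrogen member to the hydroxy member raises the barrier in electronic energy above the minimum at the reactant end of the path at ωB97M-V/def2-TZVP//B3LYP-D3(BJ)/def2-SVP in the gas phase by 6.4 kcal/mol, from 37.4 kcal/mol to 43.8 kcal/mol.

The hydroxy group stands on C3. The bond to ask about next is C3-O9. For what follows, bond orders are Wiberg bond orders in the IAO basis and charges are IAO charges, at B3LYP-D3(BJ)/def2-SVP. As for the new bond, the share of its change in bond order that C3-O9 has made at the transition state of the hydrogen member, 48%, is smaller than that at the transition state of the hydroxy member, 55%. On the place of the saddle point along the path, the transition state is central in both members.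

Which charge does the substituted carbon carry as the oxygen approaches? The computed charges answer for C3: the charge on C3 at the transition state of the hydroxy member, 0.48 e, is more positive than that at the transition state of the hydrogen member, 0.16 e. At the other end of the new bond, the charge on O9 at the transition state of the hydrogen member, -0.50 e, is more positive than that at the transition state of the hydroxy member, -0.53 e.

How does each step end? For the ring-closed products, the reaction energy in electronic energy between the minima at the two ends of the path at ωB97M-V/def2-TZVP//B3LYP-D3(BJ)/def2-SVP in the gas phase for the hydroxy member, 38.8 kcal/mol, is higher than that for the hydrogen member, 26.8 kcal/mol.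

There remains the level at which the geometries themselves were optimised. The hydrogen member has a barrier of 39.2 kcal/mol in electronic energy above the minimum at the reactant end of the path at B3LYP-D3(BJ)/def2-SVP in the gas phase for the hydrogen member. The hydroxy member has a barrier of 49.3 kcal/mol in electronic energy above the minimum at the reactant end of the path at B3LYP-D3(BJ)/def2-SVP in the gas phase for the hydroxy member.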